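Note to self, starting at the reactant end of the path, where the drawing has two separate molecules and neither new bond: `C/[CH:2]=[N+:3](/C)[O-:9].COC(=O)[C:5](C(F)(F)F)=[O:4]>>COC(=O)[C@@:5]1(C(F)(F)F)[O:9][N:3](C)[C@@H:2](C)[O:4]1`. The step drawn here, read from left to right, is a 1,3-dipolar cycloaddition of a nitrone to a carbonyl group.

Left side. In `C/[CH:2]=[N+:3](/C)[O-:9]` C2 carries a methyl group and one hydrogen and is double-bonded to N3. N3 carries the second methyl group and the positive formal charge, and O9, bonded to N3, carries the negative one. C2, N3 and O9 are the three atoms of the dipole. In `COC(=O)[C:5](C(F)(F)F)=[O:4]` C5 is double-bonded to O4 and also carries the trifluoromethyl group and the methoxycarbonyl group.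

Right side. `COC(=O)[C@:5]1(C(F)(F)F)[O:4][C@H:2](C)[N:3](C)[O:9]1` holds a five-membered ring. Going round it: C5, O9, N3, C2, O4, and back to C5.

Two bonds form, C2-O4 and O9-C5. So the oxygen of the dipole goes to the carbonyl carbon, and the carbon of the dipole goes to the carbonyl oxygen. C2-N3 drops to a single bond, and O4-C5 drops to a single bond. The carbonyl group of the ester on C5 is drawn alike on both sides. In the drawn ring N3 and O9 carry no formal charge. C2 and C5 are both stereocentres as drawn. The transition state in the calculation is exo, with the carbonyl group of the ester s-trans to the reacting O4-C5 double bond.

The drawing holds no energies, so the rest comes from the calculation. Conventions: barriers are counted from the complex of the two partners; unless something else is named they are given in electronic energy, in the gas phase, at B3LYP-D3(BJ)/def2-SVP. For the bonds, charges are IAO charges and bond orders are Wiberg bond orders in the IAO basis.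

Watch C2-O4 and O9-C5 along the path: at 25% of the stretch of the path in which the bonds change the electronic energy at B3LYP-D3(BJ)/def2-SVP in the gas phase is 4.9 kcal/mol above the complex of the two partners, with C2-O4 at 2.40 Å (bond order 0.09), O9-C5 at 2.06 Å (0.25).

Where does the transition state lie on that stretch? The transition state comes at 62% of the stretch of the path in which the bonds change. And how high does it stand? The calculation gives a 12.1 kcal/mol barrier in electronic energy above the complex of the two partners at B3LYP-D3(BJ)/def2-SVP in the gas phase. Beside it stands a 9.6 kcal/mol barrier in electronic energy above the complex of the two partners at ωB97M-V/def2-TZVP//B3LYP-D3(BJ)/def2-SVP in the gas phase.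

How far have the bond changes come at the saddle point? Judged by how far the bond changes have come at the transition state, 47% on average (under 40% early, over 60% late), the transition state is central; the per cent of the stretch says where it lies on the way, which is another measure. The path has a single stage.

Then C2-O4 and O9-C5 once more: at 99% of the stretch of the path in which the bonds change the electronic energy at B3LYP-D3(BJ)/def2-SVP in the gas phase is 1.7 kcal/mol below the complex of the two partners, with C2-O4 at 1.52 Å (bond order 0.83), O9-C5 at 1.47 Å (0.89). At 99% of that stretch the path is not yet at its end: the energy there lies 3.3 kcal/mol above the minimum at the product end of the path. The step carries a reaction energy in electronic energy between the minima at the two ends of the path at B3LYP-D3(BJ)/def2-SVP in the gas phase that comes to -5.0 kcal/mol.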